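The ring of atoms in which the bonds change has five members at the saddle point of the reaction `C[C:6](C)=[S+:9][O-:2].O=[N+]([O-])c1cccc([C:5]#[CH:4])c1>>C[C:6]1(C)[S:9][O:2][C:5](c2cccc([N+](=O)[O-])c2)=[CH:4]1`: C6, S9, O2, C5 and C4. Three of these atoms come from `C[C:6](C)=[S+:9][O-:2]`. There, C6 bears two methyl groups and is drawn double-bonded to S9, and S9 is bonded to O2; S9 carries a formal positive charge and O2 a formal negative charge. The other two atoms come from `[CH:4]#[C:5]c1cccc([N+](=O)[O-])c1`, whose triple bond joins the terminal carbon C4, which bears the hydrogen, to C5, which bears the benzene ring with its nitro group in the meta position. Each of these five atoms stands in the reactants in a double bond, a triple bond or a charged link. The three-atom chain ends in C6 and O2, and the alkyne offers C4 and C5, so two new bonds can join the partners into one cycle. The product `C[C:6]1(C)[CH:4]=[C:5](c2cccc([N+](=O)[O-])c2)[O:2][S:9]1` shows which end meets which: C6 is bonded to C4, and O2 is bonded to C5. Thus the carbon with the two methyl groups ends up beside the carbon that keeps the hydrogen, and the carbon with the benzene ring ends up on oxygen. C6-C4 forms and O2-C5 forms in the same step. C6-S9 drops to a single bond, and C4-C5 drops to a double bond, the one double bond of the product's cycle. The formal charges on S9 and O2 are gone from the drawn product. The methyl groups, the hydrogen on C4, the benzene ring and the nitro group pass into the product as they were drawn.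

No structure was relaxed in a solvent: each number there rests on single points at the gas-phase geometries and is set against the gas phase; energies are electronic, at B3LYP-D3(BJ)/def2-SVP, the barrier counted from the complex of the two partners; 0.5 kcal/mol or less counts as about the same. For this step the calculation finds a barrier of 21.6 kcal/mol in the gas phase. In the conductor-like model acetonitrile raises the barrier by 0.2 kcal/mol and toluene raises it by 0.2 kcal/mol: both count as about the same as in the gas phase. In SMD acetonitrile lowers the barrier by 0.3 kcal/mol and toluene lowers it by 0.2 kcal/mol: both count as about the same as in the gas phase. For each solvent the two continuum models, the conductor-like one and SMD, give barriers within 0.5 kcal/mol of each other. By charge is meant the IAO charge. The labelled atoms are C6, the carbon bearing the two methyl groups, S9 and O2 of the same partner, and C4 and C5 of the alkyne; at them C6-C4 and O2-C5 form, C6-S9 drops to a single bond, C4-C5 drops to a double bond, and S9-O2 is drawn single on both sides. At the transition state the labelled atoms bear 0.29 e less charge, signs aside, than at the reactant end of the path. In every 100 steps computed alike whose labelled atoms bear over 0.10 e less charge, signs aside, at the transition state, acetonitrile in the conductor-like model lowers the barrier in 31, raises it in 34 and leaves it about the same in 35: this step belongs to the 35 with about the same barrier; in SMD acetonitrile leaves this step's barrier about the same. This step's gas-phase barrier is better taken from ωB97M-V/def2-TZVP, which on the same geometries gives 29.0 kcal/mol.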